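`C[C:4]([C:9](=[O:2])[O:1]O)=[C:8](C)C`

Which groups sit on or next to the reacting atoms? As drawn, you find two methyl groups on C8, one methyl group on C4, and on C4 also the carbonyl carbon C9, which holds O2 and the peroxy oxygen O1, with a hydrogen on the far oxygen of that peroxy unit: `C[C:4]([C:9](=[O:2])[O:1]O)=[C:8](C)C>>C[C:4](=[C:9]=[O:2])[C:8](C)(C)[O:1]O`. Sorted by what happens to the bonds, this step stands with steps that start from one molecule, from two public data sets, recomputed at one level, in which likewise a carbon-oxygen bond forms, a carbon-oxygen bond breaks, a carbon-carbon single bond becomes a double bond and a carbon-carbon double bond becomes a single bond. The sorting looks at the changing bonds and at which of them share an atom, at nothing beyond in the molecule; the members hold up to 10 non-hydrogen atoms.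

What is the reactant, then? You are looking at a peroxy acid whose acid carbon stands directly on the double bond between C4 and C8, and neither of those two alkene carbons bears a hydrogen. Which bonds change? C9-O1 breaks and a new bond, C8-O1, forms, one bond lost and one gained by the same oxygen. C4-C8 drops to a single bond, and C9-C4 rises to a double bond. At the saddle point, four of the five labelled atoms form a ring, and the other labelled atom lies outside it. What is new in the product? You now have a hydroperoxy group on C8, beside its two methyl groups, and a ketene unit running from C4 through C9 to O2.

In this class one molecule passes through the saddle point; level, geometries and harmonic frequencies: B3LYP-D3(BJ)/def2-SVP, gas phase; both barriers count from the minimum at the reactant end of the path. At absolute zero the vibrations still hold energy, the zero-point energy; its change up to the saddle point corrects the electronic barrier. For this step the calculation gives 52.9 kcal/mol in electronic energy and 50.6 kcal/mol with zero-point energy: its correction is -2.3 kcal/mol. 284 steps of the class are counted: their median correction is -2.5 kcal/mol, and four of five run from -3.2 kcal/mol to -1.6 kcal/mol; this step's correction lies inside that range. Taking 2.5 kcal/mol off the electronic barrier of each of these steps gave the one with zero-point energy to within 0.9 kcal/mol in at least four cases in five: the margin to keep. Applied here the rule yields 50.4 kcal/mol, the calculation 50.6 kcal/mol; that leaves 0.2 kcal/mol, which is inside the margin.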